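`[Pd:4]([C@@H:2](C(=O)OC)[CH2:3]c1ccc(NC(OCCc2ncccc2)=S)cc1C(F)(F)F)(<-[P:5](C(C)(C)C)(c1ccccc1-c1ccccc1)C(C)(C)C)[Br:1]`

The organic partner is an alkyl chain held on Pd4 through C2, a carbon that carries a methyl ester and the bond onward to C3. C3 carries H3, a further hydrogen and an aryl ring. On that ring a trifluoromethyl group sits next to the attachment to C3, and a nitrogen stands across the ring from that attachment. This nitrogen belongs to a thiocarbamate, whose oxygen leads through an ethylene chain to a pyridine ring, attached at the carbon beside the ring nitrogen. The step reads: `[Pd:4]([C@@H:2](C(=O)OC)[CH2:3]c1ccc(NC(OCCc2ncccc2)=S)cc1C(F)(F)F)(<-[P:5](C(C)(C)C)(c1ccccc1-c1ccccc1)C(C)(C)C)[Br:1]>>[PdH:4]<-1(<-[P:5](c2ccccc2-c2ccccc2)(C(C)(C)C)C(C)(C)C)([Br:1])<-[CH:2](C(=O)OC)=[CH:3]1c1ccc(NC(OCCc2ncccc2)=S)cc1C(F)(F)F`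

What happens here is a beta-hydride elimination at palladium. The chain and the metal are the scene of the change, while the remote thiocarbamate and pyridine stay apart from Pd4 throughout the drawing. The origin of both geometries and energies is a neural network potential, OrbMol v2. In the starting complex Pd4 carries a biphenylyl di-tert-butylphosphine and bromide. As drawn, Pd4-H3 forms, and C3-H3 breaks; C3 joins Pd4 as part of the bound alkene.

The drawing leaves several matters open. Does H3 already touch the metal at the start? At the start H3 and C3 are held by Pd4 in an agostic contact that is not drawn. Which atoms face each other across Pd4? On Pd4, C2 lies opposite P5 at the start and the former H3 opposite Br1 at the end, and no rearranged form was calculated. How do the ester and the aryl ring lie about C2-C3 once the hydrogen has left? The bound alkene ends with its two groups on opposite sides of the double bond.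

The geometry begins with the migrating hydrogen. C3-H3 runs from 1.22 Å at the start to 1.64 Å in the transition structure, while Pd4-H3 is 1.56 Å at the transition state and 1.52 Å at the end. At the start Pd4-C3 is 2.28 Å, at the transition state 2.23 Å. The carbon framework comes next. C2-C3 is 1.48 Å at the start, 1.41 Å in the transition state and 1.36 Å at the end, and at the transition state Pd4-C2 reads 2.14 Å; it is 2.04 Å at the start and 2.29 Å at the end. The remaining atoms on the metal complete the picture. Pd4-P5 moves from 2.38 Å at the start to 2.34 Å in the transition structure and to 2.29 Å at the end, and Pd4-Br1 reads 2.49 Å in the transition state, against 2.44 Å at the start and 2.55 Å at the end.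

OrbMol v2 approximates ωB97M-V/def2-TZVPD, and a small network trained at that level on similar steps corrected its electronic energies. The energy profile of the step comes next. The scale is gas-phase electronic energy, from the starting form, save where noted. The forward path requires a climb of 1.8 kcal/mol in electronic energy to the saddle point and presents a free energy barrier of 1.0 kcal/mol at 298 K and one atmosphere (low modes treated after Grimme). The barrier belongs to a single starting conformer. The step ends 3.3 kcal/mol below its start in electronic energy. In free energy at 298 K the end lies at -3.3 kcal/mol against the start. The correction enters the electronic energy only, and the thermal terms are the potential's own. Remarks on the method close the account. In one direction, forward or back, the barrier lies near the method's error, and electronic energies contain no zero-point energy, while a hydrogen moves in this step.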